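`[H]/N=[C:9](\[C:4](=O)O)[C:5](=O)[N:6](N)N`

Four atoms carry the whole change: N6, C5, C9 and C4, which at the saddle point close to a ring of four reacting atoms. In the reactant `[H]/N=[C:9](\[C:4](=O)O)[C:5](=O)[N:6](N)N` three of the ring's sides are already bonds. C9, the imine carbon, holds the acid carbon C4 on one side and the amide carbon C5 on the other, and C5 holds N6, the nitrogen that bears two amino groups.

What has to happen for the molecule to fall into two parts? N6-C4 forms. C4-C9 breaks, and N6-C5 breaks. The acid group thereby passes from C9 to N6 and leaves as `NN(N)C(=O)O`, while C9 and C5 stay joined in `N=[C:9]=[C:5]=O`, where C5-C9 rises to a double bond.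

At which level were the structures found? The saddle point and the minima on both sides of it were optimised at B3LYP-D3(BJ)/def2-SVP in the gas phase. Every other level named below is a single point on those same structures.

How are the energies counted? Throughout, barriers are counted from the minimum at the reactant end of the path; unless something else is named they are given in electronic energy, in the gas phase, at B3LYP-D3(BJ)/def2-SVP.

How high is the barrier for this exchange within four atoms, and what does each of the other levels make of it? In the calculation, the barrier in electronic energy above the minimum at the reactant end of the path in the gas phase, always with the saddle point and the minima on both sides as optimised at B3LYP-D3(BJ)/def2-SVP, comes to 61.4 kcal/mol at B3LYP-D3(BJ)/def2-SVP, 63.0 kcal/mol at B3LYP/def2-SVP, 66.1 kcal/mol at M06-2X/def2-TZVP and 66.4 kcal/mol at ωB97M-V/def2-TZVP.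

What does the step cost between its two ends? At the geometry's own level the products' side lies at a reaction energy in electronic energy between the minima at the two ends of the path at B3LYP-D3(BJ)/def2-SVP in the gas phase that comes to 41.5 kcal/mol. Next in the list of levels stands a reaction energy in electronic energy between the minima at the two ends of the path at B3LYP/def2-SVP//B3LYP-D3(BJ)/def2-SVP in the gas phase that comes to 41.7 kcal/mol. The third level yields a reaction energy in electronic energy between the minima at the two ends of the path at M06-2X/def2-TZVP//B3LYP-D3(BJ)/def2-SVP in the gas phase that comes to 45.7 kcal/mol, and the fourth a reaction energy in electronic energy between the minima at the two ends of the path at ωB97M-V/def2-TZVP//B3LYP-D3(BJ)/def2-SVP in the gas phase that comes to 46.4 kcal/mol.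

How far does each barrier stand from that of the geometry's own level? Taking the levels in the same order, in electronic energy in the gas phase, the change from B3LYP-D3(BJ)/def2-SVP to B3LYP/def2-SVP//B3LYP-D3(BJ)/def2-SVP raises the barrier, counted from the minimum at the reactant end of the path, by 1.6 kcal/mol. For the third level, in electronic energy in the gas phase, the change from B3LYP-D3(BJ)/def2-SVP to M06-2X/def2-TZVP//B3LYP-D3(BJ)/def2-SVP raises the barrier, counted from the minimum at the reactant end of the path, by 4.6 kcal/mol. For the fourth, in electronic energy in the gas phase, the change from B3LYP-D3(BJ)/def2-SVP to ωB97M-V/def2-TZVP//B3LYP-D3(BJ)/def2-SVP raises the barrier, counted from the minimum at the reactant end of the path, by 5.0 kcal/mol.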